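`C[C-:5]([N+:7](c1ccncc1)=[CH2:9])[CH:3]=[C:8](C)[CH3:4]`

Bonds to settle, H4-C9 to make and H4-C4 to break, both read off this drawing: `C[C-:5]([N+:7](c1ccncc1)=[CH2:9])[CH:3]=[C:8](C)[CH3:4]>>C/[C:5]([N:7](c1ccncc1)[CH3:9])=[CH:3]/[C:8](C)=[CH2:4]`. As drawn, from left to right, this step is a [1,6] shift of hydrogen from a methyl group, cis to the dipole on the far carbon of the vinyl group, to the methylene end of a vinyl azomethine ylide, giving an N-methyl-1-aminodiene.

Left side first. The molecule is neutral overall but carries two formal charges: plus on N7, minus on C5. N7-C9 is the ylide's double bond, with C9 as the methylene carbon. C5 carries a methyl group of its own. N7 carries a pyridine ring, joined through the ring carbon across from the ring nitrogen. The vinyl group runs from C5 through C3 to C8, and C8-C3 is its double bond. C8 also bears a methyl group besides C4, the methyl carbon holding H4.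

Now the changes. H4-C4 breaks and H4-C9 forms, turning C4 into a methylene carbon and C9 into a methyl carbon. N7-C9 drops to a single bond. C3-C5 rises to a double bond, C8-C3 drops to a single bond, and C4-C8 rises to a double bond.

Right side: a neutral amine at N7, no formal charge on any atom, with its diene running C5, C3, C8, C4. Across the C3-C5 double bond, as drawn, N7 and C8 stand on the same side.

The class is one in which one molecule becomes another; for both reaction energies the reactant side's energy is taken off the product side's: a difference between the reactant and the product, each at its lowest located minimum; geometries, harmonic frequencies and energies are all computed at B3LYP-D3(BJ)/def2-SVP in the gas phase. This step has an electronic reaction energy of -30.1 kcal/mol; with zero-point energy it stands at -28.6 kcal/mol: a correction of +1.5 kcal/mol. Zero-point energy is what vibrations hold even at absolute zero, and the correction is its change from the reactant side to the product side; the number of molecules stays the same, so no free motion is traded for vibration: the correction comes from vibrations that have grown stiffer or softer. Leaving the class aside and counting all 17,607 computed steps in which one molecule becomes another, none larger than 26 non-hydrogen atoms, the corrections centre on a median of 0.0 kcal/mol, with four in five between -0.9 kcal/mol and +1.9 kcal/mol; without a class to go by, the rule by the count of molecules gives the estimate: the electronic reaction energy itself, with a margin of 1.9 kcal/mol. In this class by itself 127 steps are counted: a median correction of +1.0 kcal/mol, with four in five from +0.6 kcal/mol to +1.6 kcal/mol; this step lies inside that range. To estimate the reaction energy with zero-point energy of a further step of this class, add 1.0 kcal/mol to its electronic reaction energy and allow a margin of 0.6 kcal/mol, that range's farthest reach from its median, which covers at least four in five of the counted steps; neither margin says how accurate a reaction energy is at this level: each measures the spread of the correction; the class's margin, 0.6 kcal/mol, is more than half of its median correction's 1.0 kcal/mol: the class's rule tells the sign of the correction rather than its size. On this step the rule by the count of molecules adds nothing: -30.1 kcal/mol against -28.6 kcal/mol computed, 1.5 kcal/mol apart, inside the count's margin of 1.9 kcal/mol. With the class known, -30.1 kcal/mol plus 1.0 kcal/mol comes to -29.1 kcal/mol, which leaves 0.5 kcal/mol to the computed -28.6 kcal/mol, inside the class's margin of 0.6 kcal/mol; the nearer estimate is the class's.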